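Take what the forecaster could see: the structures, the bonds that change, the level and the medium. What it could not see was any number from the calculation. Here is the reaction as drawn: `c1(Br)c(nc(N2CCNCC2)n[c:4]1[Cl:3])NC(C)C.C[S-:6]>>C(C)(Nc1c([c:4](nc(N2CCNCC2)n1)[S:6]C)Br)C.[Cl-:3]`. The change drawn is an attack of an anion on a halogen-bearing aromatic carbon. The ring has six atoms, two of them nitrogen, and it carries an isopropylamino group, a piperazine ring and a bromine as well as Cl3 on C4. Between the two sides, C4-S6 forms and C4-Cl3 breaks.

What would you reason from that alone? The forecaster thought the two ring nitrogens could take up negative charge from an attack at C4. It reasoned that the two amino groups would push electron density into the ring and make it a poor electrophile. It expected the thiolate to be held by an amine hydrogen in the reactants, and that contact would have to be partly given up for attack at C4. It thought a soft sulfur anion would bind weakly to the ring carbon. It judged chloride to be a good leaving group. It expected a single transition state with sulfur entering and chlorine departing.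

How high should that barrier be? The forecaster reasoned that the two amino groups and the bound reactants should raise it above the value for a ring without such groups. And the lengths? It reasoned that a deactivated ring would demand substantial progress at the transition state. It expected C4-S6 to be close to bonding but longer than the final bond, and it expected C4-Cl3 to be clearly stretched.

Now turn to the calculation. The source of energies and structures is the neural network potential OrbMol v2. Throughout, the scale is gas-phase electronic energy, from the two partners' complex, except where stated.

How large is the barrier, then? The calculation arrives at a 12.5 kcal/mol barrier. The blind forecast of 17.0 kcal/mol for the barrier turned out 4.5 kcal/mol too high. And the step as a whole? It has a -34.9 kcal/mol reaction energy, from start to end of the path, the products lying together as one complex. The path began from a single starting conformer.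

What does the transition state look like? GFN2-xTB gave charges and Wiberg bond orders. You find there a C4-S6 bond order of 0.34 at the saddle point and a C4-Cl3 bond order of 0.92.

Now the bond lengths, taking the new bond to sulfur. In the product you see C4-S6 at 1.77 Å at the end of the path, and the saddle point has C4-S6 at 2.48 Å at the saddle. The guess of 2.17 Å for C4-S6 ended up 0.31 Å too short. And the carbon-chlorine bond? Compare C4-Cl3 at 1.74 Å at the reactant end with C4-Cl3 measuring 1.77 Å at the transition state. The forecast of 2.08 Å for C4-Cl3 lay 0.31 Å too long. The potential was fitted to ωB97M-V/def2-TZVPD. The energy of the saddle point was lowered by three tenths of a kcal/mol, a correction fitted to DFT on like steps.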